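Start with what the drawing gives you, `CO[C:2](=O)[C@@:5]1(C)[CH:6]=[CH:1][CH:7]=[C:4]1Cl>>CO[C:2](=O)[C@@:4]1(Cl)[C:5](C)=[CH:6][CH:1]=[CH:7]1`: on the left, C5 carries a methyl group and the ester group, and its ring neighbour C4 carries a chlorine. On the right, the ester group stands on C4 beside the chlorine, and C5 keeps its methyl group.

What has to change? C2-C5 breaks and C2-C4 forms. C5-C6 and C7-C1 each rise to a double bond, while C4-C7 and C1-C6 each drop to a single bond.

The step drawn here, read from left to right, is a [1,5]-sigmatropic shift of an acyl group around a cyclopentadiene ring.

How hard should that be? The forecaster reasoned that the vacant carbonyl orbital of the ester could interact with the ring pi system in a bridged transition structure. That bridging was expected to bring the barrier clearly below that of a plain alkyl shift and that of a hydrogen shift in the same ring. The chlorine on C4 was expected to raise the barrier slightly, and the methyl on C5 was expected to reduce it a little. For the far end of the step, the forecaster thought that a methyl group on the diene would stabilise the conjugated system. It judged the product to be the more stable side.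

Now you need a convention for the numbers. Unless something else is named, an energy here is an electronic energy at ωB97M-V/def2-TZVP on geometries from B3LYP-D3(BJ)/def2-SVP in the gas phase and a barrier is counted from the reactant at its lowest located minimum.

So how high is the climb? The calculation gives a barrier of 34.8 kcal/mol in electronic energy above the reactant at its lowest located minimum at ωB97M-V/def2-TZVP//B3LYP-D3(BJ)/def2-SVP in the gas phase. The blind forecast of 26.0 kcal/mol for the barrier in electronic energy above the reactant at its lowest located minimum at ωB97M-V/def2-TZVP//B3LYP-D3(BJ)/def2-SVP in the gas phase turned out 8.8 kcal/mol too low.

That is the bare electronic energy, and you can now walk through the other kinds. Zero-point energy brings you to a barrier of 33.3 kcal/mol in electronic energy with zero-point energy above the reactant at its lowest located minimum at ωB97M-V/def2-TZVP//B3LYP-D3(BJ)/def2-SVP in the gas phase. Next comes a barrier of 33.2 kcal/mol in enthalpy above the reactant at its lowest located minimum at ωB97M-V/def2-TZVP//B3LYP-D3(BJ)/def2-SVP in the gas phase.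

What is the free energy of activation? It is the difference in free energy between the transition state and the reactant, the quantity that enters a rate constant. For this step you have a barrier of 33.7 kcal/mol in free energy (harmonic, 1 atm) above the reactant at its lowest located minimum at ωB97M-V/def2-TZVP//B3LYP-D3(BJ)/def2-SVP in the gas phase. A different treatment of the low modes brings you to a barrier of 33.4 kcal/mol in free energy (low modes after Grimme, 1 atm) above the reactant at its lowest located minimum at ωB97M-V/def2-TZVP//B3LYP-D3(BJ)/def2-SVP in the gas phase. The standard state comes next, with a barrier of 33.7 kcal/mol in free energy (harmonic, 1 M) above the reactant at its lowest located minimum at ωB97M-V/def2-TZVP//B3LYP-D3(BJ)/def2-SVP in the gas phase and a barrier of 33.4 kcal/mol in free energy (low modes after Grimme, 1 M) above the reactant at its lowest located minimum at ωB97M-V/def2-TZVP//B3LYP-D3(BJ)/def2-SVP in the gas phase.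

Where does the count begin? So far it began at the reactant's lowest minimum, but the path has a starting point of its own. Back with the bare electronic energy, that start gives you a barrier of 34.0 kcal/mol in electronic energy above the minimum at the reactant end of the path at ωB97M-V/def2-TZVP//B3LYP-D3(BJ)/def2-SVP in the gas phase.

And where does the step lead? The calculation finds a 1.4 kcal/mol reaction energy in electronic energy between the reactant and the product, each at its lowest located minimum at ωB97M-V/def2-TZVP//B3LYP-D3(BJ)/def2-SVP in the gas phase. The blind forecast of -2.0 kcal/mol for the reaction energy in electronic energy between the reactant and the product, each at its lowest located minimum at ωB97M-V/def2-TZVP//B3LYP-D3(BJ)/def2-SVP in the gas phase turned out 3.4 kcal/mol too low. The path has a 1.5 kcal/mol reaction energy in electronic energy between the minima at the two ends of the path at ωB97M-V/def2-TZVP//B3LYP-D3(BJ)/def2-SVP in the gas phase. The geometry method has a 0.7 kcal/mol reaction energy in electronic energy between the minima at the two ends of the path at B3LYP-D3(BJ)/def2-SVP in the gas phase.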